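The drawn reaction, `CCc1ccccc1-[c:1]1[n:7][n:9][n:8](C)[n:4]1>>CCc1ccccc1[C:1]#[N+:4][N-:8]C.[N:7]#[N:9]`, places a methyl group on N8 and, on C1, a phenyl ring that bears an ethyl group at its ortho position. As drawn, from left to right, this step is a loss of dinitrogen from a 2-substituted tetrazole to a nitrile imine. The reactant, `CCc1ccccc1-[c:1]1[n:7][n:9][n:8](C)[n:4]1`, has a five-membered ring of one carbon and four nitrogens, in the sequence C1, N7, N9, N8, N4, and no atom in it carries a formal charge. C1-N7 breaks, and N8-N9 breaks in the same step. N7 and N9, neighbours in the ring, leave as dinitrogen, `N#N`, joined by a triple bond. The other three ring atoms make up the open chain of the second product, `CCc1ccccc1[C:1]#[N+:4][N-:8]C`. In that chain a triple bond joins C1 to N4, N4 carries a formal positive charge, and N8 carries a formal negative charge. C1 has two neighbours there, N4 and the phenyl ring. N8 also has two, N4 and the methyl carbon.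
The zero of every barrier is the reactant at its lowest located minimum; one level serves throughout, B3LYP-D3(BJ)/def2-SVP, and the energies are electronic; the geometries are those optimised in the gas phase, and a solvent model enters by single-point energies on them. For this step the calculation gives a barrier of 42.4 kcal/mol in the gas phase and of 44.0 kcal/mol in a conductor-like polarizable continuum model of toluene, and the shift is +1.6 kcal/mol. Across the 274 steps counted in this class, the shift of the barrier has +1.7 kcal/mol as its median and +0.6 kcal/mol to +2.0 kcal/mol as the span of eight in ten; this step belongs to those counted and lies within that span. Should a further step of the class come up, add 1.7 kcal/mol to the value in the gas phase, and the result estimates that step's barrier in the conductor-like model of toluene, in most cases within 1.1 kcal/mol, the farthest that the span runs from its median; such a margin leaves the continuum model's own error aside; the margin of this class is larger than half of its median shift (1.1 kcal/mol against 1.7 kcal/mol): in eight of ten counted steps the barrier shifts the same way, by +0.6 kcal/mol at one end and +2.0 kcal/mol at the other. With this step's own numbers the rule reads 42.4 kcal/mol plus 1.7 kcal/mol, or 44.1 kcal/mol, beside 44.0 kcal/mol computed in the conductor-like model of toluene, so that 0.1 kcal/mol lies between the two, inside the margin; with nothing added the gap would be 1.6 kcal/mol.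

How often such an estimate holds was counted on some computed cases of the class; for further cases it may hold less often.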